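In `[BH3-:4][NH3+:8]` the boron atom B4 and the nitrogen atom N8 are bonded to each other, and each bears three hydrogens; the structure carries a formal negative charge on B4 and a formal positive charge on N8. Of these hydrogens, the one here called H4 stands on B4 and the one called H8 on N8. In `Brc1ccc(C[CH:3]=[O:7])cc1` the reacting unit is an aldehyde group: C3 is double-bonded to O7, bears one hydrogen and is joined to a methylene group. That methylene group links C3 to a benzene ring, which has a bromine atom para to it. O7 bears no hydrogen and has C3 as its only neighbour. The reaction as drawn is `[BH3-:4][NH3+:8].Brc1ccc(C[CH:3]=[O:7])cc1>>[BH2:4][NH2:8].Brc1ccc(C[CH2:3][OH:7])cc1`. As drawn, from left to right, this step is a transfer of two hydrogens from an amine borane to a carbonyl group. The hydrogen H4 passes from B4 to C3, so B4-H4 breaks and H4-C3 forms. The hydrogen H8 passes from N8 to O7, so H8-N8 breaks and H8-O7 forms. Two bonds thus break and two form, and C3-O7 drops to a single bond. H4 and H8 start on the adjacent atoms B4 and N8 and end on the adjacent atoms C3 and O7. The methylene group, the benzene ring and the bromine atom hold none of the bonds that change. In the alcohol `Brc1ccc(C[CH2:3][OH:7])cc1`, C3 now bears two hydrogens, the former H4 among them, and O7 bears the former H8; in `[BH2:4][NH2:8]`, B4 and N8 bear two hydrogens each and no formal charge. Gas phase, electronic energies, barriers from the complex of the two partners; the geometries come from B3LYP-D3(BJ)/def2-SVP. At B3LYP-D3(BJ)/def2-SVP the saddle point lies 5.8 kcal/mol below the separated molecules and above the complex to which they first bind, 14.9 kcal/mol below them: the barriers here count from that complex. Keep basis-set superposition in mind: with a double-zeta basis, partners that sit close use each other's basis functions, so the complex and the saddle point both come out a few kcal/mol too low relative to the separated molecules. At B3LYP-D3(BJ)/def2-SVP this step's barrier is 9.1 kcal/mol, at B3LYP-D3(BJ)/def2-TZVP 10.8 kcal/mol: a move by +1.7 kcal/mol. In its class, 155 steps computed alike, the same change comes to +1.4 kcal/mol in the median and to between +0.7 kcal/mol and +1.9 kcal/mol in eight of ten: this step lies inside that span. What to allow for on a next step of this class computed alike: 0.7 kcal/mol around the barrier at B3LYP-D3(BJ)/def2-SVP with the class's median added, as in eight of ten or more of these steps. On this step itself 9.1 kcal/mol with the median added gives 10.5 kcal/mol, 0.3 kcal/mol from the 10.8 kcal/mol at B3LYP-D3(BJ)/def2-TZVP: within that allowance; without the median added the miss is 1.7 kcal/mol; this step is itself among the 155 steps counted.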